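`C[C:9](C)([NH:4][CH:6]=O)[CH3:7]`

To make C7-C6 and to break C9-C7 and N4-C6 in `C[C:9](C)([NH:4][CH:6]=O)[CH3:7]>>C[C:9](C)=[NH:4].O=[CH:6][CH3:7]`, how high a barrier does the step have, how far does that barrier depend on the kind of calculation, and what is to be allowed for on a next step of its class?

A carbon-carbon bond forms, a carbon-carbon bond breaks, a carbon-nitrogen bond breaks and a carbon-nitrogen single bond becomes a double bond: this step and the other members of its class, steps that start from one molecule, taken from two public data sets and computed anew, share this pattern of bonds. The class takes in which changing bonds share an atom and leaves out all else in a structure; in size the members go up to 10 non-hydrogen atoms.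

The reactant, `C[C:9](C)([CH3:7])[NH:4][CH:6]=O`, is a formamide with a tert-butyl group on its nitrogen. C9 is the central carbon of that group: it bears three methyl groups, C7 among them, and N4. Besides C9, N4 bears a hydrogen and the formyl carbon C6, and C6 bears a hydrogen and a doubly bonded oxygen. The methyl carbon C7, with its three hydrogens, leaves C9 for C6: C9-C7 breaks and C7-C6 forms. N4-C6 breaks as well, and C9-N4 rises to a double bond. At the saddle point the reacting atoms C6, C7, C9 and N4 form a ring of four atoms. The one molecule ends as two. In acetaldehyde, `[CH3:7][CH:6]=O`, C6 now bears the methyl group C7, a hydrogen and its oxygen; in acetone imine, `C[C:9](C)=[NH:4]`, C9 bears two methyl groups and a double bond to N4, and N4 bears one hydrogen.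

The geometries come from B3LYP-D3(BJ)/def2-SVP; the barriers, electronic energies in the gas phase, count from the minimum at the reactant end of the path. +1.7 kcal/mol: by so much this step's barrier moves from B3LYP-D3(BJ)/def2-SVP, 92.8 kcal/mol, to ωB97M-V/def2-TZVP, 94.5 kcal/mol. Over 162 steps of the class, computed alike, that change has a median of +2.0 kcal/mol; its middle eight tenths run from -2.4 kcal/mol to +4.5 kcal/mol: this step lies inside that span. Here the allowance outweighs the class's median move, +2.0 kcal/mol; take the barrier at B3LYP-D3(BJ)/def2-SVP of a next step computed alike and add the median of its class; the barrier at ωB97M-V/def2-TZVP should lie within 4.4 kcal/mol of that: of the steps counted, eight of ten or more bear that out. If nothing is added, this step's barrier at B3LYP-D3(BJ)/def2-SVP is 1.7 kcal/mol off the one at ωB97M-V/def2-TZVP; the class's median added gives a sum of 94.8 kcal/mol, 0.3 kcal/mol away: within the allowance. The 162 steps counted include this step.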